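The bonds that have to be broken in `COc1cccc(-[c:9]2[n:2][s:8][c:1](=O)[o:6]2)c1>>COc1cccc([C:9]#[N+:2][S-:8])c1.O=[C:1]=[O:6]` are C9-O6 and S8-C1. As drawn, from left to right, this step is a loss of carbon dioxide from a 1,3,4-oxathiazol-2-one to a nitrile sulfide. The reactant is one molecule: a five-membered ring of two carbons, one nitrogen, one sulfur and one oxygen, attached to a benzene ring that also bears a methoxy group, meta to that attachment. C1 lies between S8 and O6 and carries the carbonyl oxygen outside the ring. C9 lies between O6 and N2 and carries the aryl group. Breaking C9-O6 and S8-C1 divides the ring into two fragments. One fragment holds C1, O6 and the carbonyl oxygen and is carbon dioxide, with C1 as its central carbon and C1-O6 drawn as a double bond. The other holds C9, N2, S8 and the aryl group and is the nitrile sulfide, a chain of these three atoms attached to the aryl group at C9, with C9-N2 drawn as a triple bond. On the product side, no pair of atoms is joined that was unjoined in the reactant. N2 bears a formal positive charge, and S8, which has N2 as its one neighbour, bears a formal negative charge. All energies are electronic energies in the gas phase; a reaction energy is the difference between the separate, relaxed molecules of the two sides; the geometries come from B3LYP-D3(BJ)/def2-SVP and stay the same at both levels. This step's reaction energy is 14.9 kcal/mol at B3LYP-D3(BJ)/def2-SVP and 22.0 kcal/mol at ωB97M-V/def2-TZVP, a shift of +7.1 kcal/mol. Within the class, over 261 counted steps, the shift has a median of +7.5 kcal/mol, eight of ten from +6.1 kcal/mol to +9.0 kcal/mol; this step, one of those counted, lies inside that span. As to a further step of the class, the estimate of the reaction energy at ωB97M-V/def2-TZVP is the value at B3LYP-D3(BJ)/def2-SVP plus 7.5 kcal/mol, with a margin of 1.5 kcal/mol, as far as that span reaches from the median; what the margin covers is the shift's spread among the counted steps, not the error of either level. This step by the rule: 14.9 kcal/mol plus 7.5 kcal/mol comes to 22.4 kcal/mol; the value computed at ωB97M-V/def2-TZVP is 22.0 kcal/mol; the difference, 0.4 kcal/mol, is inside the margin.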